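The forecaster could see the structures, the bonds that change, the level, the medium and what was asked, and it could see no number of the calculation. The reaction in front of it is `Cc1nc2c(c(nn2c(N(CCC)CCC)[c:8]1[F:1])C)-c1c(cc(N(C)C)nc1)C.C[S-:7]>>C(C)CN(CCC)c1[c:8](c(nc2c(c(C)nn21)-c1c(C)cc(nc1)N(C)C)C)[S:7]C.[F-:1]`.

In kind, the step is an attack of an anion on an aromatic carbon that carries a halogen.

In the substrate, F1 is bonded to C8, a carbon of the six-membered ring, and the two ring neighbours of C8 carry a dipropylamino group and a methyl group. The methanethiolate brings S7. C8-S7 forms and C8-F1 breaks.

How hard should this be? The forecaster judged C8 to be poorly activated. It reasoned that C8 sat beta to the ring nitrogens. It expected the negative charge of the attack to land on neighbouring carbons and to reach nitrogen only in part. The forecaster expected the dipropylamino group to donate electrons into the ring, and it thought the methyl group would donate weakly. It thought the pyridyl ring too remote to offer much help.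

The forecaster reasoned that bare fluoride would be a poor anion to release in the gas phase. It also expected a strong carbon-fluorine bond to be traded for a weaker carbon-sulfur bond. The forecaster pictured a late transition state with sulfur essentially bonded to C8. It expected C8-F1 to be strongly stretched there, because the departure of fluoride should be what costs the energy. The forecaster concluded that these costs would show in the barrier.

How large is the barrier, then?

OrbMol v2 (a neural network potential) provided the geometries and energies. Counting starts at the two partners' complex, in gas-phase free energy (Grimme's treatment of low modes, at 298 K and 1 atm). The calculation finds a barrier of 14.4 kcal/mol. The blind guess of 33.0 kcal/mol for the barrier was 18.6 kcal/mol too high. The start is one located arrangement of the partners, in one conformer, which need not be the lowest.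

How do the two sides of the step compare? This step has a -17.5 kcal/mol reaction energy from start to end of the path, where the products lie together as one complex.

What does the saddle point look like? GFN2-xTB yielded both the charges and the Wiberg bond orders. Which way has charge moved between the partners? The methanethiolate has given up electron density at the transition state, and the substrate has taken up electron density at the transition state.

Now the bond that forms. The product has C8-S7 at 1.77 Å at the path's end, and the optimised saddle point shows a C8-S7 distance of 2.07 Å at the transition state. The forecast of 2.00 Å for C8-S7 proved 0.07 Å too short. The same structure carries a C8-S7 bond order of 0.59.

That leaves the bond that breaks. The reactant has a C8-F1 separation of 1.34 Å at the start of the path. The saddle point holds a C8-F1 bond order of 0.88 in the transition state and C8-F1 measuring 1.43 Å at the saddle. The forecast of 1.90 Å for C8-F1 lay 0.47 Å too long. The potential mimics ωB97M-V/def2-TZVPD. To match DFT on similar steps, the energy of the saddle point was lowered by three tenths of a kcal/mol.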